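Notes to self on `CC(C)(C)[CH2:8][CH2:3][N+:9](C)(C)[O-:6]>>CC(C)(C)[CH:8]=[CH2:3].C[N:9](C)[OH:6]`. Start with what sits where. C8 carries a tert-butyl group, two hydrogens (H8 is the one that moves) and C3. C3 is a methylene group bonded to N9. N9 has a formal positive charge, two methyl groups and O6, which has the formal negative charge. Going round H8, C8, C3, N9, O6 gives a ring of five atoms at the transition state. H8-O6 forms, H8-C8 breaks, C3-N9 breaks, and C8-C3 rises to a double bond. The products are `C=CC(C)(C)C` and `CN(C)O`.

What would one guess from the drawing alone? The forecaster pictured a single ring-shaped step with no charged intermediate. It reasoned that the oxide oxygen should act as a strong internal base, while the syn arrangement and the partial cancelling of charge should cost something. The forecaster thought that the tert-butyl group would be pushed toward eclipsing with the amine oxide fragment, which should add somewhat to the barrier, but that pairing is mistaken: in a syn arrangement H8 lines up with N9, and the tert-butyl group with a hydrogen on C3. For the reaction energy, the forecaster argued that a plain bond count would look about neutral. It expected the relief of the formal charge separation to tip the balance toward release of energy. The forecaster judged that a terminal alkene would add nothing special.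

Convention before any number: what follows is electronic energy at ωB97M-V/def2-TZVP on geometries from B3LYP-D3(BJ)/def2-SVP in the gas phase wherever nothing else is named, with each barrier counted from the reactant at its lowest located minimum. For the saddle point the calculation gives a barrier of 27.6 kcal/mol in electronic energy above the reactant at its lowest located minimum at ωB97M-V/def2-TZVP//B3LYP-D3(BJ)/def2-SVP in the gas phase. On the height, the blind forecast of 28.0 kcal/mol for the barrier in electronic energy above the reactant at its lowest located minimum at ωB97M-V/def2-TZVP//B3LYP-D3(BJ)/def2-SVP in the gas phase came out 0.4 kcal/mol too high, which counts as a hit. On the balance between the two sides, the blind forecast of -8.0 kcal/mol for the reaction energy in electronic energy between the separate, relaxed molecules of the two sides at ωB97M-V/def2-TZVP//B3LYP-D3(BJ)/def2-SVP in the gas phase came out 14.8 kcal/mol too low. The calculated value itself is a reaction energy of 6.8 kcal/mol in electronic energy between the separate, relaxed molecules of the two sides at ωB97M-V/def2-TZVP//B3LYP-D3(BJ)/def2-SVP in the gas phase.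

Now the same saddle point in the other kinds of energy, one after another. With vibrations at rest included, going from electronic energy to electronic energy with zero-point energy lowers the barrier by 4.4 kcal/mol. The enthalpy of activation is the difference in enthalpy between transition state and reactant, meaning electronic energy plus zero-point and thermal contributions on both. The calculation gives a barrier of 23.2 kcal/mol in enthalpy above the reactant at its lowest located minimum at ωB97M-V/def2-TZVP//B3LYP-D3(BJ)/def2-SVP in the gas phase. Next in line is a barrier of 23.8 kcal/mol in free energy (harmonic, 1 atm) above the reactant at its lowest located minimum at ωB97M-V/def2-TZVP//B3LYP-D3(BJ)/def2-SVP in the gas phase. Treating the low modes differently, the calculation gives a barrier of 23.5 kcal/mol in free energy (low modes after Grimme, 1 atm) above the reactant at its lowest located minimum at ωB97M-V/def2-TZVP//B3LYP-D3(BJ)/def2-SVP in the gas phase. Last variable is the standard state, and there the calculation gives a barrier of 23.8 kcal/mol in free energy (harmonic, 1 M) above the reactant at its lowest located minimum at ωB97M-V/def2-TZVP//B3LYP-D3(BJ)/def2-SVP in the gas phase.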